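The ring of atoms in which the bonds change belongs to this reaction: `COC(OC)/[C:7](C)=[S+:4]/[O-:3].C[C:6]#[C:1]Br>>COC(OC)[C@:7]1(C)[S:4][O:3][C:1](Br)=[C:6]1C`. At the saddle point the reacting atoms form a ring of five atoms, which runs C7, S4, O3, C1, C6 and back to C7.

As drawn, from left to right, this step is a 1,3-dipolar cycloaddition of a sulfine (a thiocarbonyl oxide) to an alkyne.

What does the sulfine carry? In `COC(OC)/[C:7](C)=[S+:4]/[O-:3]`, C7 is double-bonded to S4, and S4 holds O3 by a single bond. S4 has a formal positive charge and O3 a formal negative charge. Beyond S4, C7 bears a methyl group and a carbon that holds one hydrogen and two methoxy groups.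

What does the alkyne carry? In `C[C:6]#[C:1]Br`, C6 and C1 are joined by a triple bond. C6 bears a methyl group, and C1 bears the bromine atom.

Which bonds are new? C7-C6 forms, which joins the sulfine carbon to the methyl-bearing alkyne carbon. O3-C1 forms, which joins the sulfine oxygen to the bromine-bearing alkyne carbon.

Which bonds stay between the same atoms? C7-S4 drops to a single bond. C6-C1 drops to a double bond. S4-O3 is drawn as a single bond on each side of the arrow.

What is new in the product? In `COC(OC)[C@:7]1(C)[S:4][O:3][C:1](Br)=[C:6]1C`, a new ring closes, with sulfur and oxygen as neighbours in it, and the formal charges are gone. C7 is now a stereocentre, drawn with one defined configuration, and bears the methyl group, the dimethoxy-bearing carbon, S4 and C6. C1 bears O3 and the bromine atom, and C6 keeps its methyl group.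

In this class two molecules meet at the saddle point; level, geometries and harmonic frequencies: B3LYP-D3(BJ)/def2-SVP, gas phase; both barriers count from the separated molecules.

Added here is the change in zero-point energy, the energy that a molecule's vibrations keep even at absolute zero.

A correction of +1.2 kcal/mol leads from 16.3 kcal/mol in electronic energy to 17.5 kcal/mol with zero-point energy.

In the 615 reactions counted for this class the median correction is +1.0 kcal/mol, four in five from +0.7 kcal/mol to +1.3 kcal/mol.

For a further reaction of the class: its electronic barrier plus 1.0 kcal/mol, margin 0.3 kcal/mol: enough in at least four of five counted reactions.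

For this reaction the sum is 17.3 kcal/mol, the computed barrier 17.5 kcal/mol: a gap of 0.2 kcal/mol, inside the margin. The def2-SVP basis is too small for the bonds of oxidised sulfur. B3LYP-D3(BJ)/def2-SVP puts this step's electronic barrier too low: on the same geometries ωB97M-V/def2-TZVP gives 26.5 kcal/mol.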